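How far along its path does the saddle point of this step lie, and does the step go with its class?

Start with the ring of atoms in which the bonds change, and read it off the reaction as drawn: `c1ccc([N-:2][N+:3]#[CH:8])cc1.FC(F)(F)[N:5]=[CH2:9]>>FC(F)(F)[N:5]1[CH:8]=[N:3][N:2](c2ccccc2)[CH2:9]1`. At the saddle point the reacting atoms form a ring of five: going round it you meet C8, N3, N2, C9 and N5, and N5 then leads back to C8.

As drawn, from left to right, this step is a 1,3-dipolar cycloaddition of a nitrile imine to an imine.

Take the molecules on the left one at a time. The nitrile imine `[CH:8]#[N+:3][N-:2]c1ccccc1` supplies three of the reacting atoms, the chain N2, N3, C8. N2 carries a formal negative charge and the phenyl group. N3, in the middle of the chain, carries a formal positive charge and has no substituent. C8, at the end of the chain, carries one hydrogen and is drawn with a triple bond to N3. The imine `[CH2:9]=[N:5]C(F)(F)F` supplies the other two reacting atoms, N5 and C9, drawn with a double bond between them. N5 carries the trifluoromethyl group, and C9 is a methylene end with two hydrogens.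

Now the changes between the two sides. Two bonds form between the molecules. C8-N5 is a new bond from the end carbon of the chain to the imine nitrogen, and N2-C9 is a new bond from the nitrogen with the phenyl group to the methylene carbon. As drawn, no bond breaks. N5-C9 drops to a single bond. C8-N3 is drawn as a triple bond on the left and as a double bond on the right.

The right-hand side is `FC(F)(F)[N:5]1[CH:8]=[N:3][N:2](c2ccccc2)[CH2:9]1`, in which the chain and the imine are closed into a ring. The substituents stay where they were: the phenyl group on N2, the trifluoromethyl group on N5, the hydrogen on C8 and the two hydrogens on C9. C9 is now bonded to both N2 and N5, and the drawn product carries no formal charges.

So where on the path do those two new bonds stand at the saddle point?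

Energies are electronic, at B3LYP-D3(BJ)/def2-SVP in the gas phase, counted from the complex of the two partners; how far a bond has come means the share made of its change in Wiberg bond order between the path's two ends. The barrier comes to 6.0 kcal/mol, the reaction energy to -55.4 kcal/mol. The saddle point has C8-N5 at 2.24 Å (bond order 0.23) and N2-C9 at 2.26 Å (bond order 0.26). On the mean the two forming bonds have come 23% of their way at the saddle point; the 39 steps of its class computed alike show a median of 21%, eight of ten between 19% and 24%: this step lies at the upper edge of that span, within a point of its end. Up to a reaction energy of -52.4 kcal/mol, their median, these steps make up the more downhill half, with saddle points at a median of 20%; the other half at 22%: 2 points apart, the more downhill half the less far along, but step by step the tie is weak (a correlation of +0.39 between reaction energy and progress; under +0.50): in this class the two halves do not part clearly; this step is of the more downhill half. Three classes computed alike, in the order of their median reaction energies, each with that median and with the median of how far the bonds have come at its saddle points: this step's own class, 39 steps: -52.4 kcal/mol, 21%; 75 steps of the kind a transfer of two hydrogens from formic acid to an imine, drawn as one step: -19.4 kcal/mol, 50%; 344 steps of the kind a [1,7]-sigmatropic hydrogen shift: -0.8 kcal/mol, 50%. In this step's class the bonds have come within 3 points of the class's median in eight of ten or more of the steps: so much to allow for on a next step of the class.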